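Start with the groups on the reacting atoms, as drawn in `C=C/[CH:2]=[N+:6](\C)[CH2-:9].C[C:4]#[C:7]C=O>>C=C[C@H:2]1[N:6](C)[CH2:9][C:4](C)=[C:7]1C=O`. The step drawn here, read from left to right, is a 1,3-dipolar cycloaddition of an azomethine ylide to an alkyne. The ylide `C=C/[CH:2]=[N+:6](/[CH2-:9])C` has a vinyl group on C2 and a methyl group on N6, and its other carbon end, C9, is a methylene carbon. It is drawn with a formal plus charge on N6, a formal minus charge on C9 and a double bond between C2 and N6. The alkyne `C[C:4]#[C:7]C=O` has two different ends: C4 bears a methyl group and C7 bears a formyl group. On the right stands one molecule, `C=C[C@@H:2]1[C:7](C=O)=[C:4](C)[CH2:9][N:6]1C`, a dihydropyrrole with no formal charges: a five-membered ring of C2, N6, C9, C4 and C7. C2-C7 forms, joining the vinyl-bearing carbon to the formyl-bearing one. C9-C4 forms as well, joining the methylene carbon to the methyl-bearing alkyne carbon. C2-N6 drops to a single bond, and C2 is now a stereocentre, drawn with one configuration. C7-C4, a triple bond in the alkyne, is a double bond in the ring of the product, with the methyl group on C4 and the formyl group on C7 as its substituents. Each reaction energy is the difference between the separate, relaxed molecules of the two sides: what the product side has, less what the reactant side has; in this class two molecules become one; a single level serves throughout, B3LYP-D3(BJ)/def2-SVP in the gas phase, for geometries and harmonic frequencies too; each species counts as an ideal gas at 1 atm, 298.15 K. This step's reaction energy: -80.8 kcal/mol in electronic energy, -61.8 kcal/mol in free energy; the correction is +19.0 kcal/mol. By itself the entropy term is +15.7 kcal/mol: of two molecules' translation and rotation only one molecule's is left in the product; the rest of the correction, +3.3 kcal/mol, is zero-point energy and thermal enthalpy. Class aside, over 22,021 computed steps in which two molecules become one, none larger than 28 non-hydrogen atoms, +18.1 kcal/mol is the median correction, and from +16.1 kcal/mol to +19.7 kcal/mol lie four in five; for a similar step of a class not counted here: add 18.1 kcal/mol to its electronic reaction energy; margin 2.0 kcal/mol. That count is mostly of cycloadditions, though, and a whole class of any kind can lie outside its margin, often at about 15 kcal/mol. Among 482 counted steps of this class the median correction is +17.9 kcal/mol; +16.3 kcal/mol to +19.5 kcal/mol holds four in five; this step lies inside that range. The class's rule gives a further step's reaction energy in free energy as its electronic reaction energy plus 17.9 kcal/mol, give or take 1.6 kcal/mol, as far as that range reaches from the median; neither margin says how accurate a reaction energy is at this level: each measures the spread of the correction. This step by the coarser rule: -62.7 kcal/mol, against -61.8 kcal/mol from the calculation, a gap of 0.9 kcal/mol, inside that rule's margin of 2.0 kcal/mol. The class's rule, worked likewise: -80.8 kcal/mol plus 17.9 kcal/mol gives -62.9 kcal/mol, 1.1 kcal/mol from the computed -61.8 kcal/mol, inside the class's margin of 1.6 kcal/mol; the nearer estimate is the coarser one.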